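The bond to be made in `C[C:4](=[O:5])[C-:7](C)[N+:3]#[C:2]c1ccc(F)cc1>>C[c:4]1[o:5][c:2](-c2ccc(F)cc2)[n:3][c:7]1C` is C2-O5, which joins the carbonyl oxygen to the carbon of the triple bond to N3. No bond breaks as drawn. C4-O5 drops to a single bond and C7-C4 rises to a double bond. C2-N3, drawn triple in the open chain, ends up as a ring bond. The reactant carries a formal negative charge on C7 and a formal positive charge on N3, and the product carries neither. The product has a five-membered ring holding one oxygen and one nitrogen.

What has been changed? In the reaction above, the group on C2 is 4-fluorophenyl. In `C[C:4](=[O:5])[C-:7](C)[N+:3]#[C:2]c1ccoc1` it is 3-furyl, and everything else in the molecule stays as it was. C2 gains a bond in this step. The varied group stands directly on that atom, and not on a neighbour or further off.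

That leaves several questions open. Does swapping the group on this reacting atom alter the height of the barrier, and in which direction? What does each transition state look like? Where does each reaction end?

Start with the barrier. Unless something else is named, an energy here is an electronic energy at ωB97M-V/def2-TZVP on geometries from B3LYP-D3(BJ)/def2-SVP in the gas phase and a barrier is counted from the reactant at its lowest located minimum. For this pair, from the 4-fluorophenyl member to the 3-furyl member the barrier in electronic energy above the reactant at its lowest located minimum at ωB97M-V/def2-TZVP//B3LYP-D3(BJ)/def2-SVP in the gas phase goes up by 1.4 kcal/mol, from 4.3 kcal/mol to 5.7 kcal/mol.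

Now the two transition states. The varied group stands on C2. The bond to ask about next is C2-O5. How far has it come at each saddle point? The bond orders are of Wiberg's kind, in the IAO basis, at B3LYP-D3(BJ)/def2-SVP. In the calculation, the share of its change in bond order that C2-O5 has made at the transition state of the 4-fluorophenyl member, 8%, and that at the transition state of the 3-furyl member, 10%, are about the same.

Where on the path do the two saddle points lie? The transition state is early in both members.

Then the far end of the path, where the ring is closed in both members. What energy separates the open chain from the ring? For the ring closure, the reaction energy in electronic energy between the reactant and the product, each at its lowest located minimum at ωB97M-V/def2-TZVP//B3LYP-D3(BJ)/def2-SVP in the gas phase for the 4-fluorophenyl member, -50.7 kcal/mol, is lower than that for the 3-furyl member, -48.9 kcal/mol.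

And the barrier at the level that supplied the geometries? The barrier in electronic energy above the reactant at its lowest located minimum at B3LYP-D3(BJ)/def2-SVP in the gas phase for the 4-fluorophenyl member, 3.2 kcal/mol, is lower than that for the 3-furyl member, 5.7 kcal/mol.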